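`CC[N:5]=[N+:6]=[N-:8].COC[C:4](C)=[CH2:1]`

Groups at the reacting atoms, as drawn: an ethyl group sits on N5 of the azide, and N8 at the far end of the azide chain bears no substituent. On the alkene, C4 carries a methyl group and a methoxymethyl group, and C1 is a methylene end. The whole step as drawn is `CC[N:5]=[N+:6]=[N-:8].COC[C:4](C)=[CH2:1]>>CC[N:5]1[N:6]=[N:8][C@:4](C)(COC)[CH2:1]1`.

The step drawn here, read from left to right, is a 1,3-dipolar cycloaddition of an azide to an alkene.

The azide is ethyl azide, a chain of three nitrogens, N5, N6 and N8, with a formal plus charge on N6 and a formal minus charge on N8. The alkene is also an ether: the methoxymethyl group holds an oxygen one carbon away from C4, and that oxygen carries a methyl group. Two bonds form: N5-C1 joins the ethyl-bearing nitrogen to the methylene end, and N8-C4 joins the terminal nitrogen to the carbon with the two groups. C1-C4 drops to a single bond, and N5-N6 drops to a single bond. The product is a five-membered ring of N5, N6, N8, C4 and C1 with no formal charges. C4 ends up with four different groups on it, namely methyl, methoxymethyl, C1 and N8, and it is drawn as a stereocentre of one configuration.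

The zero of every barrier is the separated molecules; barriers are told in electronic energy, at B3LYP-D3(BJ)/def2-SVP; the structures are the gas-phase ones throughout, and a solvent model is laid on them in single-point calculations. From the gas phase to a conductor-like polarizable continuum model of toluene this step's barrier goes from 14.3 kcal/mol to 15.0 kcal/mol; that makes a shift of +0.7 kcal/mol. Across the 759 steps counted in this class, the median shift of the barrier is +0.9 kcal/mol; eight of ten lie between +0.4 kcal/mol and +1.6 kcal/mol; this step belongs to those counted and lies within that span. Turning to a further step of this class, the class's rule gives that step's barrier in the conductor-like model of toluene as the one in the gas phase plus 0.9 kcal/mol; the margin that goes with the estimate is 0.7 kcal/mol, the span's greatest distance from the median; no error of a continuum model is in that margin, only the spread of the shift; the margin of this class is larger than half of its median shift (0.7 kcal/mol against 0.9 kcal/mol): in eight of ten counted steps the barrier shifts the same way, by +0.4 kcal/mol at one end and +1.6 kcal/mol at the other. Worked through for this step, 14.3 kcal/mol plus 0.9 kcal/mol equals 15.2 kcal/mol, beside 15.0 kcal/mol computed in the conductor-like model of toluene, and that leaves 0.2 kcal/mol, inside the margin; the barrier in the gas phase, left as it is, lies 0.7 kcal/mol from the value computed in the conductor-like model of toluene.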